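We start at the board with the reactant side, a hydrazone whose imine carbon carries a methyl group and a methylene group, and that methylene leads on to an isopropenyl group.

`C=[C:2](C)[CH2:9]/[C:4](C)=[N:7]/N>>C=[C:2](C)[N:7](N)[C:4](C)=[CH2:9]`

In the drawing the methylene lets go of the isopropenyl carbon, which ends up on the imine nitrogen: C2-N7 forms and C9-C2 breaks. The four reacting atoms close a ring of four at the transition state.

In the order reactant end of the path, transition state, product end, the bonds that change have these Wiberg orders (IAO basis, at B3LYP-D3(BJ)/def2-SVP): C2-N7 0.00, 0.78, 1.11; C9-C2 1.01, 0.63, 0.01; C9-C4 1.00, 1.14, 1.84; C4-N7 1.80, 1.57, 1.05.

C2 is the inner carbon of the isopropenyl group, bonded to the methylene C9 on the left of the arrow and to N7 on the right, and at the transition state C2-N7, which forms, has gone through 69% of its change in bond order, the most among the bonds that form or break, and C9-C2, which breaks, through 38%, the least.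

In the mode that belongs to the single imaginary frequency of 518i cm-1 at the transition state, C9-C2 has the largest share of the stretching of the two forming and breaking bonds: 86%.

The IAO charges on the labelled atoms, at B3LYP-D3(BJ)/def2-SVP, in e, again at the reactant end of the path, the transition state and the product end: C2 0.05, 0.14, 0.11; C9 -0.24, -0.37, -0.36; C4 0.11, 0.16, 0.12; N7 -0.19, 0.04, -0.08.

N7 is the imine nitrogen, with the amino group beside it and C4 across the double bond as drawn, and for this atom the calculation finds that N7 is more positive at the transition state than at either end of the path: by 0.23 e than at the reactant end, by 0.12 e than at the product end.

C9 is the methylene carbon between C2 and C4 in the hydrazone and the terminal alkene carbon in the product, and on the way to the transition state C9 has become more negative by 0.13 e: the largest such shift among the labelled atoms.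

The Wiberg orders of an atom's own changing bonds, summed at the reactant end of the path, then at the transition state, then at the product end: N7 (C2-N7 and C4-N7): 1.80, 2.35, 2.16, with its highest value at the transition state; C9 (C9-C2 and C9-C4): 2.01, 1.77, 1.85, with a value at the transition state that is neither its lowest nor its highest by as much as 0.10.

Of every 100 labelled nitrogen and oxygen atoms, in the steps computed for this set as this one was, that have two or more changing bonds and are more positive at the transition state than at either end of the path, the sum of these bonds' orders is highest at the transition state, by 0.10 or more against both ends, in 97, neither highest nor lowest by that much in 2, and lowest in 1; N7 is one of the 97 with the highest sum at the transition state.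

For the migration of the isopropenyl group from carbon to nitrogen we get, from the computed path, a 71.5 kcal/mol barrier in electronic energy above the minimum at the reactant end of the path at ωB97M-V/def2-TZVP//B3LYP-D3(BJ)/def2-SVP in the gas phase.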